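Look first at what sits around the reacting atoms in this drawing: two cyano groups, one cyclopropyl group and an unsubstituted two-carbon bridge, all in `N#C[C:5]1=[C:10](C#N)[C@@H:3]2[CH2:1][CH2:9][C@H:6]1[CH:2]=[C:11]2C1CC1>>N#C[c:5]1[c:10](C#N)[cH:3][c:11](C2CC2)[cH:2][cH:6]1.[CH2:1]=[CH2:9]`. As drawn, from left to right, this step is a retro-Diels-Alder loss of an alkene from a bicyclooctadiene to an arene.

On the left stands the bicyclooctadiene `N#C[C:10]1=[C:5](C#N)[C@@H:6]2[CH:2]=[C:11](C3CC3)[C@H:3]1[CH2:1][CH2:9]2`, whose two bridgehead carbons, C3 and C6, each carry one hydrogen. Three bridges link them. One is the methylene pair C1 and C9. Another is C10 and C5, joined by a double bond, each with a cyano group. The third is C11 and C2, also joined by a double bond, with the cyclopropyl group on C11 and a hydrogen on C2. On the right stand two molecules: `N#Cc1ccc(C2CC2)cc1C#N`, a benzene ring with cyano groups on two neighbouring carbons and the cyclopropyl group on a third, and `C=C`, ethene.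

Two bonds break, C3-C1 at one bridgehead and C6-C9 at the other. Each of these bridgeheads has a cyano-bearing carbon beside it: C10 at C3, and C5 at C6. The cyclopropyl-bearing C11 is the other ring neighbour of C3. No pair of atoms gets a new link. C1-C9, a single bond on the left, rises to a double bond in ethene. C3-C10, C3-C11, C5-C6 and C6-C2 gain double-bond character in the benzene ring. The drawn double bonds C10-C5 and C2-C11 become ordinary bonds of that ring.

The two reaction energies told here are taken between the separate, relaxed molecules of the two sides, as the product side's energy less the reactant side's; a single level serves throughout, B3LYP-D3(BJ)/def2-SVP in the gas phase, for geometries and harmonic frequencies too; in this class one molecule becomes two. This step's reaction energy: 4.0 kcal/mol in electronic energy, -0.8 kcal/mol with zero-point energy; the correction is -4.8 kcal/mol. Zero-point energy is what vibrations hold even at absolute zero; one molecule ends as two, so some vibrations have turned into free motion, and the product side holds less zero-point energy. Across all classes, over 8,144 computed steps in which one molecule becomes two (none larger than 24 non-hydrogen atoms), the corrections centre on a median of -3.8 kcal/mol, with four in five between -5.0 kcal/mol and -2.4 kcal/mol; a step of an unknown class can go by this: take 3.8 kcal/mol off its electronic reaction energy, give or take 1.4 kcal/mol. The 149 steps counted for this class have their median correction at -4.4 kcal/mol, and four in five of the corrections lie between -4.9 kcal/mol and -3.6 kcal/mol; this step's own correction lies inside that range. To estimate the reaction energy with zero-point energy of a further step of this class, take 4.4 kcal/mol off its electronic reaction energy and allow 0.8 kcal/mol, as far as that range reaches from the median; it is the correction's spread that the margin measures: how accurate the reaction energy is at this level is another matter. Worked on this step, the rule by the count of molecules gives 0.2 kcal/mol; computed: -0.8 kcal/mol; 1.0 kcal/mol apart, inside the count's margin of 1.4 kcal/mol. The class's rule on this step: 4.0 kcal/mol less 4.4 kcal/mol gives -0.4 kcal/mol, 0.4 kcal/mol from the computed -0.8 kcal/mol, inside the class's margin of 0.8 kcal/mol; here the class's rule comes nearer.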